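`C[C:5](C)=[C:1]=O.C1C[CH:6]=[CH:2]1>>C[C:5]1(C)[C:1](=O)[C@H:2]2CC[C@@H:6]12`

`C[C:5](F)=[C:1]=O.C1C[CH:6]=[CH:2]1>>C[C@@:5]1(F)[C:1](=O)[C@@H:2]2CC[C@H:6]12`

Taken from left to right as drawn, the one reaction is a [2+2] cycloaddition of a ketene with an alkene to a cyclobutanone and so is the other.

One group separates the two reactions: a methyl group on C5 in the methyl member is a fluorine atom in the fluoro member, with a second methyl group on C5 in both. On the left-hand side of each reaction stand two molecules: a ketene, with C5 double-bonded to C1 and C1 double-bonded to oxygen, and cyclobutene, with its double bond between C2 and C6. On the right-hand side stands one molecule, a bicyclic cyclobutanone. The new bonds are C5-C6 and C1-C2. They close a four-membered ring of C5, C1, C2 and C6, with the carbonyl at C1, fused to the original ring along C2-C6. C5-C1 drops to a single bond. C2-C6 drops to a single bond. The changed group sits directly on C5, an atom whose bonds change, on both sides of the reaction.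

Both reaction energies are defined alike: the difference between the separate, relaxed molecules of the two sides, with the left-hand side subtracted; lower means further towards the negative; at 1.0 kcal/mol or less apart, two reaction energies are too close to call; the structures of reactants and products were optimised once, at B3LYP-D3(BJ)/def2-SVP, and their harmonic frequencies come from that level too; the four reaction energies are computed at B3LYP-D3(BJ)/def2-SVP for the gas phase; in the free energies the temperature is 298.15 K and each molecule is an ideal gas at 1 atm; a product that is one molecule has less free motion than the two reactants had, and only the free energy counts that loss of entropy.

In electronic energy the methyl member shows a reaction energy of -33.2 kcal/mol, the fluoro member one of -46.6 kcal/mol: a difference of 13.4 kcal/mol, and the fluoro member lies lower.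

In free energy, -16.9 kcal/mol is computed as the reaction energy of the methyl member, -29.7 kcal/mol as that of the fluoro member; the two differ by 12.8 kcal/mol, with the fluoro member the lower.

The fluoro member's reaction energy less the methyl member's equals the energy of an exchange on paper, in which the fluoro member's reaction runs forwards and the methyl member's backwards.

The step from electronic energy to free energy changes the reaction energy of the methyl member by +16.3 kcal/mol and that of the fluoro member by +16.9 kcal/mol; the difference was -13.4 kcal/mol and becomes -12.8 kcal/mol: a change of 0.6 kcal/mol.

In this class, where 45 pairs of 58 reactions are counted, a pair's difference changes by a median of 0.4 kcal/mol, against 17.1 kcal/mol for a reaction energy alone, both as sizes; in eight pairs out of ten the change is 0.6 kcal/mol or less; a lower member can be named in electronic energy in 39 pairs: in free energy the same member is lower in 38, the other in none, and the call is too close in 1; that count includes this pair.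

If the pair is a new one of this class, take the difference as it stands in electronic energy and use that value in free energy: eight pairs out of ten stay within 0.6 kcal/mol; the ranking is kept in 38 of 39 ranked pairs; for a single reaction energy the median shift is 17.1 kcal/mol, two times the difference's 0.4 kcal/mol or more; agreement between the two settings is counted; the accuracy of the harmonic treatment is a separate matter.

Held against that rule, this pair's difference changes by 0.6 kcal/mol, within the rule's 0.6 kcal/mol; the ranking is the same both times: the fluoro member lies lower in electronic energy and in free energy.

How often such an estimate holds was counted on some computed cases of the class; for further cases it may hold less often.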